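Start with the groups on the drawing, which has every reacting atom labelled: `CC(C)(C)/[N:5]=[C:8](\C)[N:2](C)[C:4](C)=O>>CC(C)(C)[N:5]([C:4](C)=O)/[C:8](C)=[N:2]/C`. As drawn, from left to right, this step is a 1,3-shift of an acyl group between the two nitrogens of an amidine.

In the starting molecule, N2 has three neighbours: a methyl group, the acetyl carbon C4 and the amidine carbon C8. All three are joined to N2 by single bonds. C4 carries a methyl group and a carbonyl oxygen, and that is the acetyl group whose position is the whole point of the drawing. C8 carries a methyl group of its own and has a double bond to N5. N5 has two neighbours: C8 and the central carbon of a tert-butyl group. Neither nitrogen carries a hydrogen. The two nitrogens differ in two ways as drawn: N2 has three single bonds and a methyl group, whereas N5 has one double bond, one single bond and a tert-butyl group.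

One molecule goes in and one comes out, and the two are isomers. Four bonds change, all among C4, N2, C8 and N5. C4-N5 forms as a new bond. C4-N2 breaks. N2-C8 rises to a double bond, and C8-N5 drops to a single bond. The methyl group on N2, the tert-butyl group on N5 and the methyl group on C8 stay on their atoms, and C4 keeps its methyl group and its carbonyl oxygen.

The product is `C/[N:2]=[C:8](\C)[N:5]([C:4](C)=O)C(C)(C)C`: N5 now bears the acetyl group beside its tert-butyl group and C8, and N2 bears its methyl group and a double bond to C8.

Counted from the reactant at its lowest located minimum; in this class one molecule passes through the saddle point; all at B3LYP-D3(BJ)/def2-SVP in the gas phase, the geometries and harmonic frequencies too. Vibrations keep half a quantum each even at absolute zero: the zero-point energy; its change on the way to the saddle point goes into the barrier. In electronic energy 26.4 kcal/mol, with zero-point energy 24.8 kcal/mol: this reaction's correction comes to -1.6 kcal/mol. 59 reactions of the class are counted: their median correction is -1.7 kcal/mol, and four of five run from -2.0 kcal/mol to -1.4 kcal/mol. For a further reaction of the class: its electronic barrier less 1.7 kcal/mol, margin 0.3 kcal/mol: enough in at least four of five counted reactions. Here: 24.7 kcal/mol with the median correction, 24.8 kcal/mol by the calculation: 0.1 kcal/mol apart, inside the margin.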